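The bonds to account for in `CS[C:7]([O:5][CH2:1][C:3](c1ccccc1)=[CH2:9])=[S:6]>>CS[C:7](=[O:5])[S:6][CH2:9][C:3](c1ccccc1)=[CH2:1]` are S6-C9, which has to form, and O5-C1, which has to break.

The step drawn here, read from left to right, is a [3,3] rearrangement of an O-allylic thiono compound to the S-allylic thiolo compound, drawn as one step.

The left side, `[CH2:9]=[C:3]([CH2:1][O:5][C:7](=[S:6])SC)c1ccccc1`, has oxygen O5 between C7 and the methylene carbon C1, and sulfur S6 on C7 as the thiocarbonyl atom. The right side, `[CH2:1]=[C:3]([CH2:9][S:6][C:7](=[O:5])SC)c1ccccc1`, has sulfur S6 between C7 and the methylene carbon C9, and oxygen O5 on C7 as the carbonyl oxygen. Both molecules are neutral and hold the same atoms, which makes them isomers. At C7, the bond C7-O5 rises to a double bond and S6-C7 drops to a single bond. In the three-carbon unit, C1-C3 rises to a double bond and C3-C9 drops to a single bond. The link from S6 reaches the opposite end of the unit C1, C3, C9 from the one that O5 leaves. C1 and C9 each bear two hydrogens, and on each side one of them is the bare alkene end while the other carries the heteroatom. C3, the middle carbon of the unit, bears a phenyl ring. C7 bears a methylthio group.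

The class is one in which one molecule becomes another; the geometries, the harmonic frequencies and the energies all come from one level, B3LYP-D3(BJ)/def2-SVP in the gas phase; for both reaction energies the reactant side's energy is taken off the product side's: a difference between the reactant and the product, each at its lowest located minimum. A correction of -0.8 kcal/mol leads from this step's reaction energy of -13.5 kcal/mol in electronic energy to -14.3 kcal/mol with zero-point energy. Zero-point energy is what vibrations hold even at absolute zero; no molecule is gained or lost here, so the correction reflects stiffer or softer vibrations, not more or fewer of them. Class aside, over 14,077 computed steps in which one molecule becomes another, none larger than 26 non-hydrogen atoms, the median of the corrections is 0.0 kcal/mol and four in five fall between -0.9 kcal/mol and +1.8 kcal/mol; for a step whose class is not counted, that gives: the electronic reaction energy as it stands, margin 1.8 kcal/mol. Narrowed to this class (344 counted steps) the median correction is -0.8 kcal/mol and four in five fall between -1.0 kcal/mol and -0.7 kcal/mol; the step told here stands inside that range. The reaction energy with zero-point energy of a further step of this class is estimated by its electronic reaction energy less 0.8 kcal/mol, the margin being 0.2 kcal/mol (how far that range reaches from its median); the margins told here describe the correction's spread, not the reaction energy's accuracy. Worked on this step, the rule by the count of molecules keeps -13.5 kcal/mol; computed: -14.3 kcal/mol; 0.8 kcal/mol apart, inside the count's margin of 1.8 kcal/mol. The class's rule on this step: -13.5 kcal/mol less 0.8 kcal/mol gives -14.3 kcal/mol, which is the computed value to the tenth; of the two the class's rule lands nearer.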